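`CCC[C:8]#[N+:2][S-:6].C[C:3](CC(F)(F)F)=[O:7]`

Bonds to make: C8-C3 and S6-O7, in the step `CCC[C:8]#[N+:2][S-:6].C[C:3](CC(F)(F)F)=[O:7]>>CCC[C:8]1=[N:2][S:6][O:7][C@:3]1(C)CC(F)(F)F`. I commit to that count: two bonds form, and none is drawn as broken.

I read the left side. C8 carries the propyl chain and a triple bond to N2. N2 carries S6. N2 has the formal plus charge and S6 the formal minus charge. In the other molecule, C3 holds a methyl group, a methylene that ends in a trifluoromethyl group, and a double bond to O7.

Now the right side. C8, N2, S6, O7 and C3 stand in a ring of five atoms. C3-O7 drops to a single bond. C8-N2 is drawn double there. O7 now links C3 to S6. The drawn product carries no formal charge.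

As drawn, from left to right, this step is a 1,3-dipolar cycloaddition of a nitrile sulfide to a carbonyl group. This way round is one of two ways in which these two partners could add; calculation alone does not settle which way such partners take in an experiment.

Now the energy of this step. I need structures, and I take them from one place: the saddle point and the minima on both sides were optimised at B3LYP-D3(BJ)/def2-SVP in gas phase. Every other level here is a single point on those structures. So I have three questions. How high is the barrier at each level? What is the reaction energy at each? How far does each barrier stand from the value at the geometry's own level?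

For what comes, energies are given in electronic energy at B3LYP-D3(BJ)/def2-SVP in the gas phase and a barrier is counted from the separated molecules, unless something else is named.

I start where the geometry was found, with a 16.5 kcal/mol barrier at B3LYP-D3(BJ)/def2-SVP in the gas phase, in electronic energy, above the separated molecules. I keep the structures and write down a 17.4 kcal/mol barrier at B3LYP-D3(BJ)/6-31G(d)//B3LYP-D3(BJ)/def2-SVP in the gas phase, in electronic energy, above the separated molecules. Next on my list comes a 17.7 kcal/mol barrier at PBE0-D3(BJ)/def2-TZVP//B3LYP-D3(BJ)/def2-SVP in the gas phase, in electronic energy, above the separated molecules. Then the calculation has a 22.8 kcal/mol barrier at M06-2X/6-311+G(d,p)//B3LYP-D3(BJ)/def2-SVP in the gas phase, in electronic energy, above the separated molecules. The final entry for the climb is a 22.3 kcal/mol barrier at ωB97X-D/6-311+G(d,p)//B3LYP-D3(BJ)/def2-SVP in the gas phase, in electronic energy, above the separated molecules.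

Now the other end of the path, in the same order of names. I start again where the geometry was found, and the step has a reaction energy of -13.1 kcal/mol at B3LYP-D3(BJ)/def2-SVP in the gas phase, in electronic energy, between the separate, relaxed molecules of the two sides. My second entry is a reaction energy of -13.4 kcal/mol at B3LYP-D3(BJ)/6-31G(d)//B3LYP-D3(BJ)/def2-SVP in the gas phase, in electronic energy, between the separate, relaxed molecules of the two sides. The third is a reaction energy of -19.7 kcal/mol at PBE0-D3(BJ)/def2-TZVP//B3LYP-D3(BJ)/def2-SVP in the gas phase, in electronic energy, between the separate, relaxed molecules of the two sides. The fourth is a reaction energy of -14.0 kcal/mol at M06-2X/6-311+G(d,p)//B3LYP-D3(BJ)/def2-SVP in the gas phase, in electronic energy, between the separate, relaxed molecules of the two sides. I close this list with a reaction energy of -12.6 kcal/mol at ωB97X-D/6-311+G(d,p)//B3LYP-D3(BJ)/def2-SVP in the gas phase, in electronic energy, between the separate, relaxed molecules of the two sides.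

Back to the barrier, and to my third question. I go through the names one at a time, in the same order. Going from B3LYP-D3(BJ)/def2-SVP to B3LYP-D3(BJ)/6-31G(d)//B3LYP-D3(BJ)/def2-SVP, in electronic energy in the gas phase, moves the barrier, counted from the separated molecules, by 0.9 kcal/mol: the two values count as about the same. Next name on my list: going from B3LYP-D3(BJ)/def2-SVP to PBE0-D3(BJ)/def2-TZVP//B3LYP-D3(BJ)/def2-SVP, in electronic energy in the gas phase, raises the barrier, counted from the separated molecules, by 1.2 kcal/mol. Then the third name: going from B3LYP-D3(BJ)/def2-SVP to M06-2X/6-311+G(d,p)//B3LYP-D3(BJ)/def2-SVP, in electronic energy in the gas phase, raises the barrier, counted from the separated molecules, by 6.3 kcal/mol. And the fourth: going from B3LYP-D3(BJ)/def2-SVP to ωB97X-D/6-311+G(d,p)//B3LYP-D3(BJ)/def2-SVP, in electronic energy in the gas phase, raises the barrier, counted from the separated molecules, by 5.8 kcal/mol.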